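`C[C:7](O)([OH:2])[CH:5](N)O`

Which of the bonds C5-H2, H2-O2 and C5-C7 has to be made, which have to be broken, and what do two kinds of calculation say of the barrier of the step `C[C:7](O)([OH:2])[CH:5](N)O>>N[CH2:5]O.C[C:7](O)=[O:2]`? What is called its class here: steps of two public data sets, computed anew, whose bonds form, break and change in order between the same elements and in the same pattern as this one's. C5-H2 is the one bond that forms, and H2-O2 and C5-C7 are the two that break. C7-O2 rises to a double bond. The reactant `C[C:7](O)([OH:2])[CH:5](N)O` is an open chain of three carbons with no formal charge. The unlabelled carbon at one end is a methyl group. The middle carbon, C7, bears this methyl group, two hydroxyl groups and C5; one of the two hydroxyl groups is O2 with H2. C5, at the other end of the chain, bears one hydrogen, an amino group and a hydroxyl group, and its fourth bond goes to C7. The hydrogen H2 therefore starts on an oxygen and ends on a carbon, and the carbon that receives it is the neighbour of the carbon that carries O2. At the saddle point the reacting atoms C5, H2, O2 and C7 form a ring of four atoms. One molecule gives two. In aminomethanol, `N[CH2:5]O`, C5 now bears the former H2 where C7 stood. In acetic acid, `C[C:7](O)=[O:2]`, C7 now bears O2 as a carbonyl oxygen, and it has lost its bond to C5. The amino group, the methyl group and the two remaining hydroxyl groups have no bond that changes. Gas phase, electronic energies, barriers from the minimum at the reactant end of the path; the geometries come from B3LYP-D3(BJ)/def2-SVP. The barrier of this step: 83.5 kcal/mol at M06-2X/def2-TZVP; 82.7 kcal/mol at ωB97M-V/def2-TZVP; the move, -0.8 kcal/mol. Over 194 steps of the class, computed alike, that change has a median of -0.3 kcal/mol; its middle eight tenths run from -1.2 kcal/mol to 0.0 kcal/mol: this step lies inside that span. The class's median move, -0.3 kcal/mol, is small: what counts on a next step of this class computed alike is the allowance: the barrier at M06-2X/def2-TZVP with the median added came within 0.9 kcal/mol of the barrier at ωB97M-V/def2-TZVP in eight of ten or more of these steps. For this step the sum is 83.2 kcal/mol and the barrier at ωB97M-V/def2-TZVP 82.7 kcal/mol: 0.5 kcal/mol apart, within the allowance; without the median added the miss is 0.8 kcal/mol; this step is itself among the 194 steps counted.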